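I start with the drawing. The fluoro member pairs the diene `[CH2:9]=[CH:7][C:1](=[CH2:6])F` with `O=C1C=CC(=O)[C:3](Cl)=[CH:8]1`. The methyl member pairs the diene `[CH2:9]=[CH:7][C:1](=[CH2:6])C` with that same ring. One group differs, and it sits on C1. Chlorine sits on C3, and C8 beside it carries a hydrogen. Each of these two ring carbons is bonded to a carbonyl carbon. Now I mark what must happen: C9-C8 forms and C6-C3 forms. C1 receives neither new bond. It is bonded to C6, and that places the change next to an atom that gains a bond.

What should the group do from there? The forecaster reasoned that it would act through the electronic character of the diene. The forecaster argued that a methyl group would be a mild donor and would make C9 the richer end, but it probably mistook the end, since a donor on C1 mainly enriches C6. Taking C9 for the richer end, it expected that end to bond to C8, the more electrophilic carbon. The forecaster judged fluorine ambiguous: its lone pairs would push density in, and its inductive pull would drain the pi system. It concluded that the fluoro diene would be the poorer donor of the two. The forecaster expected the methyl member to have the lower barrier, and it guessed a size for the gap.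

The level is ωB97M-V/def2-TZVP//B3LYP-D3(BJ)/def2-SVP in the gas phase and the energies are given in electronic energy, unless something else is named; a barrier is counted from the separated molecules. On the order of the two members, the blind forecast that the methyl member would have the lower barrier holds: the barrier in electronic energy above the separated molecules at ωB97M-V/def2-TZVP//B3LYP-D3(BJ)/def2-SVP in the gas phase for the fluoro member, 15.9 kcal/mol, is higher than that for the methyl member, 14.0 kcal/mol. The blind forecast of 2.0 kcal/mol for the gap by which the methyl member would lie below the other, both barriers taken in electronic energy above the separated molecules at ωB97M-V/def2-TZVP//B3LYP-D3(BJ)/def2-SVP in the gas phase, came out 0.1 kcal/mol too large, which counts as a hit. Taking the one change by itself, the barrier in electronic energy above the separated molecules at ωB97M-V/def2-TZVP//B3LYP-D3(BJ)/def2-SVP in the gas phase of the methyl member lies 1.9 kcal/mol below that of the fluoro member.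

Now I go to the transition states. In both members the reacting atoms form a ring of six atoms, endo. C6 stands next to C1, so the bond I ask about now is C6-C3, and I read it beside C9-C8. In the optimised geometry, C6-C3 at the transition state of the fluoro member, 2.36 Å, is longer than C9-C8, 2.09 Å. Turning to the methyl member, C6-C3 at the transition state of the methyl member, 2.34 Å, is longer than C9-C8, 2.12 Å. I also want the progress of these bonds. Bond orders are Wiberg bond orders in the IAO basis, at B3LYP-D3(BJ)/def2-SVP. The two members are about the same in the C6-C3 distance, the mean share of their change in bond order that the two forming bonds have made and the synchronicity, all at the transition state. The transition state is early in both members.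

Where does the step end? I look at the two adducts. In the calculation, the reaction energy in electronic energy between the separate, relaxed molecules of the two sides at ωB97M-V/def2-TZVP//B3LYP-D3(BJ)/def2-SVP in the gas phase for the methyl member, -47.0 kcal/mol, is lower than that for the fluoro member, -45.1 kcal/mol. I close on the two barriers once again, at the level of the geometries: the barrier in electronic energy above the separated molecules at B3LYP-D3(BJ)/def2-SVP in the gas phase for the methyl member, 7.1 kcal/mol, is lower than that for the fluoro member, 9.3 kcal/mol.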